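`CO[C:6]1=[C:1](c2ccccn2)[CH2:5][C:3](=O)[O:2][CH2:9]1>>CO[C:6]([C:1](c1ccccn1)=[CH2:5])=[CH2:9].O=[C:3]=[O:2]`

`CO[C:6]1=[C:1](O[Si](C)(C)C)[CH2:5][C:3](=O)[O:2][CH2:9]1>>CO[C:6]([C:1](O[Si](C)(C)C)=[CH2:5])=[CH2:9].O=[C:3]=[O:2]`

The two reactions drawn here belong to one class: read from left to right, each is a retro-hetero-Diels-Alder loss of carbon dioxide from a 3,6-dihydro-2-pyranone to a diene.

The 2-pyridyl member and the trimethylsiloxy member differ in the group on C1 and in nothing else. In the 2-pyridyl member, a pyridine ring is tied to C1 through the carbon next to its nitrogen. In the trimethylsiloxy member, C1 carries an oxygen, and that oxygen carries a silicon with three methyl groups.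

Each starting molecule is a cyclic ester, a six-membered ring of five carbons and one oxygen. Going round the ring from the carbonyl carbon C3, the atoms are the ring oxygen O2, the methylene C9, C6 with its methoxy group, C1, double-bonded to C6, and the methylene C5, which is joined back to C3.

In both members, C5-C3 breaks and C9-O2 breaks, and no bond forms between atoms that were apart. C5-C1 rises to a double bond, C6-C9 rises to a double bond, and C1-C6 drops to a single bond. O2-C3 rises to a double bond, and C3 leaves with its two oxygens as carbon dioxide.

The changed group stands on C1, which keeps its three neighbours and is an end of neither breaking bond. C1 sits next to C5, the atom that parts from C3. The other product is a diene with methylene ends at C5 and C9, the methoxy group on C6 and the changed group still on C1.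

No structure is optimised anew for the other kind of energy: geometries and harmonic frequencies are those of B3LYP-D3(BJ)/def2-SVP; the zero of both barriers is the reactant at its lowest located minimum; gaps of 1.0 kcal/mol or less are left uncalled; the level and the medium stay the same throughout: B3LYP-D3(BJ)/def2-SVP, in the gas phase; the free energies are for 298.15 K, each molecule taken as an ideal gas at 1 atm.

For the 2-pyridyl member the barrier in electronic energy is 41.2 kcal/mol, for the trimethylsiloxy member it is 30.8 kcal/mol, a gap of 10.4 kcal/mol with the trimethylsiloxy member as the lower.

In free energy one finds a barrier of 39.3 kcal/mol for the 2-pyridyl member and of 29.8 kcal/mol for the trimethylsiloxy member, a gap of 9.5 kcal/mol with the trimethylsiloxy member as the lower.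

The barriers move by -1.9 kcal/mol for the 2-pyridyl member and by -1.0 kcal/mol for the trimethylsiloxy member between electronic energy and free energy; with its sign, as the trimethylsiloxy member's barrier less the 2-pyridyl member's, the gap reads -10.4 kcal/mol and then -9.5 kcal/mol: a move of 0.9 kcal/mol.

Over 387 counted pairs, made of 306 reactions of this class, the median size of a barrier's move is 2.1 kcal/mol, that of a gap's move 0.5 kcal/mol; 1.1 kcal/mol or less is the move of eight gaps in ten; counted over the 267 pairs whose gap is called in electronic energy: the same order in free energy in 242, the other order in 1, too close to call in 24; the count takes in this pair too.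

With a further pair of the class in view, carry the gap over from electronic energy to free energy unchanged and allow 1.1 kcal/mol, which covers eight cases of ten; against a gap's 0.5 kcal/mol, a barrier's own median move is 2.1 kcal/mol: twice as much or more; how true the harmonic treatment is lies outside these numbers.

For this pair the gap's move is 0.9 kcal/mol: within the 1.1 kcal/mol that covers eight cases of ten; the order of the two holds, with the trimethylsiloxy member the lower in electronic energy as in free energy.

How often such an estimate holds was counted on some computed cases of the class; for further cases it may hold less often.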